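Question: how high is the barrier of the cycloaddition `FC(F)(F)[C:3]#[N+:9][O-:8].CO/[CH:7]=[CH:5]/[N+](=O)[O-]>>CO[C@H:7]1[C:3](C(F)(F)F)=[N:9][O:8][C@@H:5]1[N+](=O)[O-]`, and what does that number depend on?

Start from the groups on the reacting atoms. In `FC(F)(F)[C:3]#[N+:9][O-:8]` the carbon C3 carries a trifluoromethyl group and is joined through N9, which has a formal positive charge, to O8, which has a formal negative one. In `CO/[CH:7]=[CH:5]/[N+](=O)[O-]` the carbon C7 carries a methoxy group and the carbon C5 a nitro group. The bond C3-C7 forms and the bond O8-C5 forms, which gives a ring in `CO[C@H:7]1[C:3](C(F)(F)F)=[N:9][O:8][C@@H:5]1[N+](=O)[O-]`. C3-N9 drops to a double bond as drawn, and C7-C5 drops to a single bond.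

The forecaster reasoned that the trifluoromethyl group makes C3 an electrophilic end of its molecule. It mistakenly thought that the methoxy group makes C7 the nucleophilic end of the alkene and that the nitro group leaves C5 poor in electrons; in fact these groups make C5 the nucleophilic end and C7 the electron-poor one. On that premise the couple seemed well paired and should react with a barrier below that of an unactivated case, although the forecaster thought that the size of the two groups would push back somewhat. For the reaction energy the forecaster argued that two pi bonds are traded for two sigma bonds and that the charged three-atom unit is lost, so a large release was expected. It reasoned that the lost conjugation of the alkene would take a part of that back.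

On conventions, barriers are counted from the separated molecules; unless something else is named they are given in electronic energy, in the gas phase, at ωB97M-V/def2-TZVP//B3LYP-D3(BJ)/def2-SVP. For this step the calculation gives a 17.3 kcal/mol barrier in electronic energy above the separated molecules at ωB97M-V/def2-TZVP//B3LYP-D3(BJ)/def2-SVP in the gas phase. The blind forecast of 9.0 kcal/mol for the barrier in electronic energy above the separated molecules at ωB97M-V/def2-TZVP//B3LYP-D3(BJ)/def2-SVP in the gas phase came out 8.3 kcal/mol too low. The other side of the step lies at a -46.1 kcal/mol reaction energy in electronic energy between the separate, relaxed molecules of the two sides at ωB97M-V/def2-TZVP//B3LYP-D3(BJ)/def2-SVP in the gas phase. As to that energy, the blind forecast of -38.0 kcal/mol for the reaction energy in electronic energy between the separate, relaxed molecules of the two sides at ωB97M-V/def2-TZVP//B3LYP-D3(BJ)/def2-SVP in the gas phase came out 8.1 kcal/mol too high.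

Now the starting point of the count. The two partners can also form a complex, and from there the same saddle point stands at a 21.3 kcal/mol barrier in electronic energy above the complex of the two partners at ωB97M-V/def2-TZVP//B3LYP-D3(BJ)/def2-SVP in the gas phase. At the geometry's own level, counted from the complex of the two partners the barrier in electronic energy at B3LYP-D3(BJ)/def2-SVP in the gas phase is 6.7 kcal/mol higher than counted from the separated molecules. One caution: in a basis of this size each partner borrows the other's basis functions once the two are close, which lowers the complex and the transition state by a few kcal/mol against the separated molecules (basis-set superposition).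

Then the level of theory, on the same geometries: the barrier in electronic energy above the separated molecules in the gas phase, always with the saddle point and the minima on both sides as optimised at B3LYP-D3(BJ)/def2-SVP, comes to 12.0 kcal/mol at B3LYP-D3(BJ)/def2-SVP, 17.8 kcal/mol at B3LYP/6-31G(d), 20.3 kcal/mol at M06-2X/def2-TZVP, 19.9 kcal/mol at ωB97X-D/def2-TZVP and 17.3 kcal/mol at ωB97M-V/def2-TZVP. Taken one by one, going from B3LYP-D3(BJ)/def2-SVP to B3LYP/6-31G(d)//B3LYP-D3(BJ)/def2-SVP, in electronic energy in the gas phase, raises the barrier, counted from the separated molecules, by 5.8 kcal/mol. Next, going from B3LYP-D3(BJ)/def2-SVP to M06-2X/def2-TZVP//B3LYP-D3(BJ)/def2-SVP, in electronic energy in the gas phase, raises the barrier, counted from the separated molecules, by 8.3 kcal/mol. Finally, going from B3LYP-D3(BJ)/def2-SVP to ωB97X-D/def2-TZVP//B3LYP-D3(BJ)/def2-SVP, in electronic energy in the gas phase, raises the barrier, counted from the separated molecules, by 7.9 kcal/mol.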